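The furan `CO[c:1]1[cH:2][cH:9][cH:7]o1` carries a methoxy group on C1, next to the ring oxygen, while C7, C9 and C2 bear only hydrogen. The alkene `CO/[CH:6]=[CH:4]/C#N` has a methoxy group on C6 and a cyano group on C4. In the product `CO[C@H:6]1[C@H:4](C#N)[C@H:7]2[CH:9]=[CH:2][C@:1]1(OC)O2` the new bonds C1-C6 and C7-C4 have closed, and the reacting atoms form a ring of six at an exo transition state.

How high should the climb be? The forecaster reasoned that the methoxy group on the furan would make it a willing electron-rich partner. It reasoned that the cyano group would pull electrons from the alkene, but that the methoxy group on the same double bond would push them back. The forecaster judged the pairing of ends to be less than ideal in polar terms, so the barrier was expected to lie somewhat above that of a simple cyanoalkene.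

What should the reaction release? The forecaster argued that the furan would give up its cyclic stabilisation, and that this would consume a good part of the gain from the two new single bonds.

A convention comes before any energy: energies are given in electronic energy at ωB97M-V/def2-TZVP//B3LYP-D3(BJ)/def2-SVP in the gas phase, unless something else is named, and a barrier is counted from the separated molecules. For this saddle point the calculation finds a barrier of 24.9 kcal/mol in electronic energy above the separated molecules at ωB97M-V/def2-TZVP//B3LYP-D3(BJ)/def2-SVP in the gas phase. On the height of the climb, the blind forecast of 24.0 kcal/mol for the barrier in electronic energy above the separated molecules at ωB97M-V/def2-TZVP//B3LYP-D3(BJ)/def2-SVP in the gas phase came out 0.9 kcal/mol too low, which counts as a hit. The product side comes out with a -11.3 kcal/mol reaction energy in electronic energy between the separate, relaxed molecules of the two sides at ωB97M-V/def2-TZVP//B3LYP-D3(BJ)/def2-SVP in the gas phase. The blind forecast of -13.0 kcal/mol for the reaction energy in electronic energy between the separate, relaxed molecules of the two sides at ωB97M-V/def2-TZVP//B3LYP-D3(BJ)/def2-SVP in the gas phase came out 1.7 kcal/mol too low, which counts as a hit.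

From where else can the count start? The two partners form a complex, and from there the same saddle point shows a barrier of 28.2 kcal/mol in electronic energy above the complex of the two partners at ωB97M-V/def2-TZVP//B3LYP-D3(BJ)/def2-SVP in the gas phase.

What do other levels make of the same geometries? Side by side, the barrier in electronic energy above the separated molecules in the gas phase, always with the saddle point and the minima on both sides as optimised at B3LYP-D3(BJ)/def2-SVP, comes to 22.0 kcal/mol at B3LYP-D3(BJ)/def2-SVP, 26.1 kcal/mol at M06-2X/def2-TZVP, 28.2 kcal/mol at ωB97X-D/def2-TZVP and 24.9 kcal/mol at ωB97M-V/def2-TZVP. As shifts, set against B3LYP-D3(BJ)/def2-SVP, M06-2X/def2-TZVP//B3LYP-D3(BJ)/def2-SVP raises the barrier, counted from the separated molecules, by 4.1 kcal/mol, both in electronic energy in the gas phase. For the remaining functional, set against B3LYP-D3(BJ)/def2-SVP, ωB97X-D/def2-TZVP//B3LYP-D3(BJ)/def2-SVP raises the barrier, counted from the separated molecules, by 6.2 kcal/mol, both in electronic energy in the gas phase.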